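The bonds to be made and broken are read from the labelled reaction `CC(C)(C)[C-:7]([CH:2]=[CH2:5])[N+:9]#[C:8]C>>CC(C)(C)[C:7]1=[CH:2][CH2:5][C:8](C)=[N:9]1`. The step drawn here, read from left to right, is a 1,5-electrocyclisation of a C-vinyl nitrile ylide. One new single bond has to be made, C8-C5, and no connection between two atoms is severed. The reactant is an open-chain molecule with a formal negative charge on C7 and a formal positive charge on N9. A triple bond joins N9 to C8, and the double bond of the vinyl group on C7 lies between C2 and C5. C5 is the terminal methylene carbon of that vinyl group, and C2 carries one hydrogen. A tert-butyl group sits on C7, and a methyl group sits on C8. The product is a five-membered ring made up of C7, C2, C5, C8 and N9, with nitrogen as its one heteroatom. The new C8-C5 bond closes this ring. C2-C5 drops to a single bond, and C7-C2 rises to a double bond. The triple bond between N9 and C8 is drawn as a double bond on the product side, which makes the ring a cyclic imine. Both formal charges are gone from the drawing of the product, and C5 appears there as a ring methylene group. The geometries, the harmonic frequencies and the energies all come from one level, B3LYP-D3(BJ)/def2-SVP in the gas phase; the class is one in which one molecule becomes another; each reaction energy is the difference between the reactant and the product, each at its lowest located minimum: what the product side has, less what the reactant side has; 298.15 K, every species an ideal gas at 1 atm. This step has an electronic reaction energy of -45.0 kcal/mol; in free energy it stands at -41.2 kcal/mol: a correction of +3.8 kcal/mol. The correction splits into +1.0 kcal/mol from zero-point energy and thermal enthalpy and +2.8 kcal/mol from the entropy term. Across all classes, over 14,077 computed steps in which one molecule becomes another (none larger than 26 non-hydrogen atoms), around a median of 0.0 kcal/mol, four in five of the corrections lie from -1.7 kcal/mol to +2.8 kcal/mol; for a step whose class is not counted, that gives: the electronic reaction energy as it stands, margin 2.8 kcal/mol. +3.4 kcal/mol is the median correction of 99 counted steps of this one class; four in five of them lie from +2.6 kcal/mol to +4.0 kcal/mol; this step lies inside that range. To estimate the reaction energy in free energy of a further step of this class, add 3.4 kcal/mol to its electronic reaction energy and allow 0.8 kcal/mol, as far as that range reaches from the median; neither margin says how accurate a reaction energy is at this level: each measures the spread of the correction. On this step the coarser rule adds nothing: -45.0 kcal/mol against -41.2 kcal/mol computed, 3.8 kcal/mol apart, outside the coarser rule's margin of 2.8 kcal/mol. By the class's rule the estimate is -45.0 kcal/mol plus 3.4 kcal/mol, or -41.6 kcal/mol: a gap of 0.4 kcal/mol to the computed -41.2 kcal/mol, inside that rule's margin of 0.8 kcal/mol; the nearer estimate is the class's. B3LYP-D3(BJ)/def2-SVP puts this step's electronic reaction energy too high: on the same geometries ωB97M-V/def2-TZVP gives -53.7 kcal/mol.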